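Two bonds have to break in `COC[C@]1(C)C[C@@H:3]2[CH:8]=[CH:9][C@H:2]1[N:1]=[N:7]2>>COC[C@]1(C)C[CH:3]=[CH:8][CH:9]=[CH:2]1.[N:7]#[N:1]`: C3-N7 and N1-C2. As drawn, from left to right, this step is a retro-Diels-Alder loss of dinitrogen from the bridged adduct of an azine and an alkene or allene. The reactant is a bridged bicycle with C2 and C3 as its bridgeheads. Three bridges join them: the doubly bonded nitrogens N1 and N7, the doubly bonded carbons C8 and C9, and a two-carbon bridge. In that last bridge a quaternary carbon bearing a methyl and a methoxymethyl group stands next to C2, and a methylene carbon stands next to C3. With C3-N7 and N1-C2 gone, C3-C8 rises to a double bond and C2-C9 rises to a double bond, while C9-C8 drops to a single bond. N7-N1 rises to a triple bond, and dinitrogen leaves. The remaining carbon ring has six atoms: C2, C9, C8, C3, the methylene carbon and the quaternary carbon.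

The saddle point and the minima on both sides of this step were optimised at B3LYP-D3(BJ)/def2-SVP in the gas phase; every other level is a single point on those geometries. How high is the barrier at each level, and what does going from the geometry's own level to each of the others do to it? The setting, unless another is named: electronic energy, B3LYP-D3(BJ)/def2-SVP, the gas phase, with a barrier measured from the reactant at its lowest located minimum.

The single points are taken in turn, opening with the same functional name in a different basis set: with B3LYP-D3(BJ)/def2-SVP as the reference, B3LYP/6-31G(d)//B3LYP-D3(BJ)/def2-SVP moves the barrier, counted from the reactant at its lowest located minimum, by no more than 0.9 kcal/mol, in electronic energy in the gas phase: the two values count as about the same (this shift includes the effect of dropping the dispersion correction). Next comes a different functional in a different basis set: with B3LYP-D3(BJ)/def2-SVP as the reference, M06-2X/6-311+G(d,p)//B3LYP-D3(BJ)/def2-SVP gives a barrier, counted from the reactant at its lowest located minimum, that is 2.3 kcal/mol higher, in electronic energy in the gas phase. Back in the basis set of the geometry, with another functional, with B3LYP-D3(BJ)/def2-SVP as the reference, PBE0-D3(BJ)/def2-SVP//B3LYP-D3(BJ)/def2-SVP gives a barrier, counted from the reactant at its lowest located minimum, that is 3.5 kcal/mol higher, in electronic energy in the gas phase. A further functional in that same basis set completes the series: with B3LYP-D3(BJ)/def2-SVP as the reference, ωB97X-D/def2-SVP//B3LYP-D3(BJ)/def2-SVP gives a barrier, counted from the reactant at its lowest located minimum, that is 4.9 kcal/mol higher, in electronic energy in the gas phase.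

Now the barriers themselves. Level after level on the same structures (the saddle point and the minima on both sides, from B3LYP-D3(BJ)/def2-SVP), the barrier in electronic energy above the reactant at its lowest located minimum in the gas phase reads 7.0 kcal/mol at B3LYP-D3(BJ)/def2-SVP, 6.1 kcal/mol at B3LYP/6-31G(d), 9.3 kcal/mol at M06-2X/6-311+G(d,p), 10.5 kcal/mol at PBE0-D3(BJ)/def2-SVP and 11.9 kcal/mol at ωB97X-D/def2-SVP.

What remains open is the energy of the whole step, from the bicycle to the carbon ring and dinitrogen. The geometry's own level assigns it a reaction energy of -34.8 kcal/mol between the separate, relaxed molecules of the two sides, in electronic energy at B3LYP-D3(BJ)/def2-SVP in the gas phase. The first of the single points yields a reaction energy of -38.5 kcal/mol between the separate, relaxed molecules of the two sides, in electronic energy at B3LYP/6-31G(d)//B3LYP-D3(BJ)/def2-SVP in the gas phase. The second gives the step a reaction energy of -38.2 kcal/mol between the separate, relaxed molecules of the two sides, in electronic energy at M06-2X/6-311+G(d,p)//B3LYP-D3(BJ)/def2-SVP in the gas phase. The third yields a reaction energy of -26.6 kcal/mol between the separate, relaxed molecules of the two sides, in electronic energy at PBE0-D3(BJ)/def2-SVP//B3LYP-D3(BJ)/def2-SVP in the gas phase. The fourth closes the series with a reaction energy of -32.9 kcal/mol between the separate, relaxed molecules of the two sides, in electronic energy at ωB97X-D/def2-SVP//B3LYP-D3(BJ)/def2-SVP in the gas phase.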